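A: The problem. Take `C/[C:2](=[CH:9]/N)[CH2:4][CH:6]=O>>C[C:2]([C@@H:9](N)[CH:6]=O)=[CH2:4]`, a rearrangement within one molecule. How high is the barrier, and where between the two sides does the transition state stand? Energies are given in electronic energy at B3LYP-D3/TZVP in the gas phase, unless something else is named, and a barrier is counted from the reactant as the data set optimised it on its own. The energies are the RGD1 data set's own, at B3LYP-D3/TZVP; the set assigned the saddle point to this reaction with a trained classifier and reports no path followed from it at a DFT level; bond orders and charges are ours, at B3LYP-D3(BJ)/def2-SVP on the data set's geometries.

B: Begin with the drawings. What is bonded to what in the reactant?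

A: C2 carries a methyl group, a double bond to C9 and a single bond to the methylene carbon C4. C9 bears the amino group. C4 holds the aldehyde carbon C6.

B: And in the product?

A: The aldehyde carbon now sits on C9, next to the amino group, and C4 is a terminal methylene carbon. So C4-C6 breaks and C6-C9 forms. C4-C2 rises to a double bond, and C2-C9 drops to a single bond. The formyl group has changed its place on a three-carbon unit.

B: Which atoms make up the reacting ring?

A: C6, C4, C2 and C9, a ring of four atoms.

B: Then the open questions. What are the distances of C6 to C4 and to C9 in the saddle-point geometry?

A: The geometry has lengths of 2.13 Å for C6-C9 and 2.16 Å for C4-C6 at the transition state.

B: What is left of the old bond, and what is there of the new one? Say what your bond orders mean.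

A: Gladly: the charges are IAO charges and the bond orders are of Wiberg's kind, in the IAO basis, at B3LYP-D3(BJ)/def2-SVP on the data set's geometries. The calculation gives a C4-C6 bond order of 0.39 at the transition state and a C6-C9 bond order of 0.34.

B: And the two bonds of the carbon backbone?

A: The calculation gives a C4-C2 bond order of 1.25 and a C2-C9 bond order of 1.20.

B: Which of the two bonds to C6 has come further?

A: C4-C6 is further along than C6-C9 at the transition state. In shares, C4-C6 has made 62% of its change in bond order at the transition state, and C6-C9 has made 34% of its change in bond order.

B: So where does the transition state stand?

A: On that, on average the two forming and breaking bonds stand at 48% of their change in bond order, and the saddle point is central.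

B: Now the height. What does a four-membered ring with two stretched carbon-carbon bonds cost?

A: The calculation gives a barrier of 60.1 kcal/mol in electronic energy at B3LYP-D3/TZVP in the gas phase (above the reactant as the data set optimised it on its own).

B: How do the two sides compare in energy?

A: The calculation gives a reaction energy of 8.0 kcal/mol in electronic energy at B3LYP-D3/TZVP in the gas phase (between the molecules of the two sides, each as the data set optimised it on its own).

B: And the way back?

A: For the back reaction the calculation gives a reverse barrier of 52.1 kcal/mol in electronic energy at B3LYP-D3/TZVP in the gas phase (above the product as the data set optimised it on its own).

In short: a barrier of 60.1 kcal/mol in electronic energy at B3LYP-D3/TZVP in the gas phase (above the reactant as the data set optimised it on its own); a central transition state.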